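Start with what sits on the reacting atoms in the drawing: `C[N+:7](=[CH2:8])[CH2-:9].CC(=O)O[C:6]1=[CH:2]CCC1>>CC(=O)O[C@:6]12CCC[C@H:2]1[CH2:9][N:7](C)[CH2:8]2`. What do you see? In the first molecule N7 carries a methyl group and stands between two methylene ends, with a double bond to C8 and a single bond to C9. N7 bears the formal positive charge, and C9 bears the formal negative one. The second molecule is a ring of five carbons. In that ring C6 carries the acetoxy group and C2 carries one hydrogen, and a double bond joins the two. The step drawn here, read from left to right, is a 1,3-dipolar cycloaddition of an azomethine ylide to an alkene. Partner A is `[CH2:8]=[N+:7]([CH2-:9])C`, which bears N7, C8 and C9, and partner B is `CC(=O)O[C:6]1=[CH:2]CCC1`, which bears C2 and C6.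

Which bonds have to change? C8-C6 forms, C9-C2 forms, and C6-C2 drops to a single bond, as does C8-N7. For tracking these changes, by bond order is meant the Wiberg bond order in the IAO basis, by charge the IAO charge, at B3LYP-D3(BJ)/def2-SVP.

How would you reason from the drawing alone? The forecaster reasoned that the alkene would decide any imbalance between the two new bonds. The forecaster reasoned that the oxygen lone pair would push density onto C2 and leave C6 as the electrophilic end. The forecaster thought that the high-lying filled orbital of partner A should engage C6 more strongly. C8-C6 was therefore expected to stand further along than C9-C2 at the transition state. It was also expected to be the shorter of the two there. The forecaster reasoned that two electron-rich partners would make a mismatched pairing. A barrier above those of activated alkenes was expected for that reason.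

Now go to the saddle point. How long are the new bonds? The optimised structure has lengths of 2.51 Å for C8-C6 and 2.48 Å for C9-C2 at the transition state. The forecast of 2.22 Å for C8-C6 is 0.29 Å shorter than the calculated value. For the second new bond, the forecast of 2.34 Å for C9-C2 is 0.14 Å shorter than the calculated value and counts as a hit.

How far has each bond come? Here you find a C8-C6 bond order of 0.22 and a C9-C2 bond order of 0.24, with a synchronicity of 0.97 at the transition state. Among the old bonds you find a C6-C2 bond order of 1.58 at the transition state, a C8-N7 bond order of 1.34 and an N7-C9 bond order of 1.35. On average the two forming bonds stand at 22% of their change in bond order. As for the relative progress of the pair, the blind forecast that C8-C6 would be further along than C9-C2 at the transition state does not hold: C9-C2 and C8-C6 are about equally far along at the transition state. Follow the whole path and you see that along the path C9-C2 and C8-C6 change together. Where does this saddle point lie? The transition state is early, and the path has a single stage.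

Now we can turn to energies. Unless something else is named, an energy here is an electronic energy at M06-2X/def2-TZVP on geometries from B3LYP-D3(BJ)/def2-SVP in the gas phase and a barrier is counted from the complex of the two partners. What does it cost to bend each partner into shape? The electronic distortion energy of partner A at B3LYP-D3(BJ)/def2-SVP in the gas phase, 5.3 kcal/mol, is smaller than that of partner B, 7.4 kcal/mol. Once the bent partners meet, the calculation gives an electronic interaction energy of -17.1 kcal/mol between the two distorted partners at the transition state at B3LYP-D3(BJ)/def2-SVP in the gas phase.

How high is the barrier, then? The calculation finds a 6.9 kcal/mol barrier in electronic energy above the complex of the two partners at M06-2X/def2-TZVP//B3LYP-D3(BJ)/def2-SVP in the gas phase. The blind forecast of 13.0 kcal/mol for the barrier in electronic energy above the complex of the two partners at M06-2X/def2-TZVP//B3LYP-D3(BJ)/def2-SVP in the gas phase lies 6.1 kcal/mol over the calculated value.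

Where does the step end? The new ring closes with C8-C6 measuring 1.54 Å at the product end of the path and C9-C2 measuring 1.53 Å. The whole step comes to a reaction energy of -65.9 kcal/mol in electronic energy between the minima at the two ends of the path at M06-2X/def2-TZVP//B3LYP-D3(BJ)/def2-SVP in the gas phase.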